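`CS[C:1](=[S:4])[O:7][c:2]1cccc(-c2ccc(Br)cc2)c1`

The ring carbon C2 carries O7, and the same ring bears a para-bromophenyl group meta to C2. O7 links C2 to C1, the carbon that holds S4 as a double bond and also a methylthio group. Drawn in full, the step is `CS[C:1](=[S:4])[O:7][c:2]1cccc(-c2ccc(Br)cc2)c1>>CS[C:1]([S:4][c:2]1cccc(-c2ccc(Br)cc2)c1)=[O:7]`. As drawn, from left to right, this step is a 1,3 shift of an aryl group from oxygen to sulfur in O-aryl thiono compounds.

Reading across the arrow, C2-S4 forms and C2-O7 breaks. In the same step, O7-C1 rises to a double bond and C1-S4 drops to a single bond. S4 and O7 both stand on C1, and the aryl group travels between them. The methylthio group stays on C1 in both structures. What is open can be put as questions. How long are the two bonds at C2 at the saddle point? How far has each come, and where between reactant and product does that point lie? How high is the climb, and where does the step end?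

The optimised transition state has lengths of 2.32 Å for C2-S4 and 1.87 Å for C2-O7 at the transition state. For comparison, the two ends of the path have C2-O7 measuring 1.40 Å at the reactant end of the path and C2-S4 measuring 1.78 Å at the product end of the path. The bond orders are of Wiberg's kind, in the IAO basis and the charges are IAO charges, at B3LYP-D3(BJ)/def2-SVP. The calculation finds a C2-S4 bond order of 0.52 at the transition state and a C2-O7 bond order of 0.42. C2-S4 has made 51% of its change in bond order, and C2-O7 has made 55% of its change in bond order. At the transition state, C2-O7 and C2-S4 are about equally far along. At C1, the same structure has an O7-C1 bond order of 1.43 at the transition state and a C1-S4 bond order of 1.33. The saddle point is central, and the path has a single stage.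

How does charge shift on the way to the saddle point? O7 holds -0.29 e on O7 at the reactant end of the path, then -0.37 e on O7 at the transition state. S4 holds -0.15 e on S4 at the reactant end of the path, then -0.05 e on S4 at the transition state. C2 holds 0.20 e on C2 at the reactant end of the path, then 0.17 e on C2 at the transition state.

There remains the energy. Unless something else is named, barriers are counted from the minimum at the reactant end of the path and given in free energy (low modes after Grimme, 1 M), in the gas phase, at ωB97M-V/def2-TZVP//B3LYP-D3(BJ)/def2-SVP. The computed climb comes out as a barrier of 40.3 kcal/mol above the minimum at the reactant end of the path, in free energy (low modes after Grimme, 1 M) at ωB97M-V/def2-TZVP//B3LYP-D3(BJ)/def2-SVP in the gas phase. The step closes with a -15.7 kcal/mol reaction energy between the minima at the two ends of the path, in free energy (low modes after Grimme, 1 M) at ωB97M-V/def2-TZVP//B3LYP-D3(BJ)/def2-SVP in the gas phase.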